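The bonds that have to be made and broken go by the atom labels of this reaction: `C1CCC([C:9]2=[CH:2][CH2:7]C[CH2:8]2)C1>>C1CCC([C:9]2=[CH:8]C[CH:7]=[CH:2]2)C1.[H][H]`. The step drawn here, read from left to right, is a loss of dihydrogen from a five-membered ring (a 1,4-elimination across the ring). On the left stands one molecule, a cyclopentene ring with a cyclopentyl group on C9, and C9 is one end of the ring's double bond to C2. On the right stand two molecules: a cyclopentadiene ring with that same group on C9, and dihydrogen. H8-H7 is the new bond, and it is the whole of the dihydrogen molecule. Gone on the product side are H8-C8 and C7-H7. Inside the ring, C8-C9 rises to a double bond, C2-C7 rises to a double bond, and C9-C2 drops to a single bond. In the reactant, C7 and C8 each carry two hydrogens: H7 and an unlabelled one on C7, H8 and an unlabelled one on C8. C7 is bonded to C2, which carries one hydrogen. C8 is bonded to C9, which carries none. An unlabelled ring carbon links C7 and C8. In the product, C7 and C8 each carry one hydrogen. All energies are electronic energies in the gas phase; both levels are run on one set of geometries, from B3LYP-D3(BJ)/def2-SVP; reaction energies are differences between the separate, relaxed molecules of the two sides. For this step the calculation gives a reaction energy of 31.2 kcal/mol at B3LYP/def2-SVP and of 32.7 kcal/mol at B3LYP-D3(BJ)/def2-SVP: a shift of +1.5 kcal/mol. For this class (210 counted steps), the shift has its median at +1.7 kcal/mol; +1.4 kcal/mol to +2.1 kcal/mol holds eight of ten; this step is among those counted and lies inside that span. With a further step of this class in hand, add 1.7 kcal/mol to the value at B3LYP/def2-SVP, and the result estimates that step's reaction energy at B3LYP-D3(BJ)/def2-SVP, give or take 0.4 kcal/mol, as far as that span reaches from the median; that margin is on the change of level alone. On this step: 31.2 kcal/mol plus 1.7 kcal/mol gives 32.9 kcal/mol; at B3LYP-D3(BJ)/def2-SVP the calculation gives 32.7 kcal/mol; the two values lie 0.2 kcal/mol apart, inside the margin.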